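A forecaster working blind had the drawn structures, the bonds that change, the level and the medium, and it saw no number of the calculation. The step as drawn is `C=[CH:2]/[N:7]=C(\N)O>>C=[C-:2]/[NH+:7]=C(\N)O`. In the reactant, C2 carries H2, is doubly bonded to the terminal carbon and is singly bonded to N7. N7 in turn is doubly bonded to a carbon bearing an amino group and a hydroxy group. Across the arrow, C2-H2 breaks and N7-H2 forms, so the hydrogen passes between two neighbouring atoms and no other atom changes its partners. On the right, C2 bears a formal negative charge and N7 a formal positive charge.

The forecaster reasoned that the hydrogen would have to be shared between two atoms bonded to each other. It reasoned that the angle at H2 would be very acute and that overlap in the bridging arrangement would be poor. The forecaster judged such a geometry to be intrinsically costly. The forecaster expected the negative charge on C2 to sit poorly stabilized in an in-plane orbital of a vinylic carbon. The forecaster thought that the amino and hydroxy groups would make N7 somewhat more basic, but that they could not compensate for a bare vinyl anion. The forecaster concluded that the step should be strongly uphill. The forecaster argued that the bridging cost and the uphill product would both feed into the barrier. The forecaster inferred a late transition state that would resemble the product. It expected the carbon-hydrogen bond to be largely broken there, and it expected the nitrogen-hydrogen bond to be close to formed.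

For the energies that come next, the level is B3LYP-D3(BJ)/def2-SVP in the gas phase and the energies are given in electronic energy, unless something else is named; a barrier is counted from the minimum at the reactant end of the path. Along the reaction coordinate, the path runs in one stage, and the saddle point carries a single imaginary frequency of 1703i cm-1. How high is that saddle point? The climb comes out as an 85.4 kcal/mol barrier in electronic energy above the minimum at the reactant end of the path at B3LYP-D3(BJ)/def2-SVP in the gas phase. The blind forecast of 65.0 kcal/mol for the barrier in electronic energy above the minimum at the reactant end of the path at B3LYP-D3(BJ)/def2-SVP in the gas phase lies 20.4 kcal/mol under the calculated value. For the end point of the step, the calculation gives a 53.1 kcal/mol reaction energy in electronic energy between the minima at the two ends of the path at B3LYP-D3(BJ)/def2-SVP in the gas phase.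

The geometry of the saddle point comes next. The bond that breaks begins with C2-H2 measuring 1.10 Å at the reactant end of the path and reaches C2-H2 measuring 1.42 Å at the transition state. For this distance, the forecast of 1.42 Å for C2-H2 is exactly the calculated value and counts as a hit. The bond that forms stands at N7-H2 measuring 1.17 Å. The forecast of 1.25 Å for N7-H2 is 0.08 Å longer than the calculated value and counts as a hit. The optimised structure on the other side has N7-H2 measuring 1.02 Å at the product end of the path.

For the electronic description of the saddle point, bond orders are Wiberg bond orders in the IAO basis and charges are IAO charges. The two changing bonds appear as N7-H2 with a bond order of 0.51 at the transition state and C2-H2 with a bond order of 0.36. The carbon that gives up the hydrogen carries -0.01 e on C2 at the reactant end of the path and then -0.22 e on C2 at the transition state. The migrating hydrogen carries 0.14 e on H2 at the reactant end of the path and then 0.31 e on H2 at the transition state. The receiving nitrogen carries -0.35 e on N7 at the reactant end of the path and then -0.34 e on N7 at the transition state. As for the motion across the saddle point, C2-H2 makes up 62% of the stretching of the two forming and breaking bonds in the imaginary mode, and N7-H2 makes up 38% of the stretching of the two forming and breaking bonds in the imaginary mode.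

How far have the bonds come? C2-H2 has covered 62% of the way to its product bond order at the transition state, and N7-H2 has covered 58% of the way to its product bond order. On average the two forming and breaking bonds stand at 60% of their change in bond order. On the position of the saddle point along the path, the blind forecast that the transition state would be late holds: this is a late transition state.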